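`Fc1ccccc1[C@H:2]([CH:3]=[CH2:8])[O:9][C:5](C(Cl)(Cl)Cl)=[NH:1]`

C2 carries three groups besides its hydrogen: an ortho-fluorophenyl ring, the oxygen O9 and the vinyl unit C3-C8, whose end C8 is a methylene carbon. O9 links C2 to C5, and C5 bears a trichloromethyl group and a double bond to the nitrogen N1, which holds one hydrogen. As drawn, the reaction is `Fc1ccccc1[C@H:2]([CH:3]=[CH2:8])[O:9][C:5](C(Cl)(Cl)Cl)=[NH:1]>>Fc1ccccc1/[CH:2]=[CH:3]\[CH2:8][NH:1][C:5](C(Cl)(Cl)Cl)=[O:9]`. The step drawn here, read from left to right, is a [3,3]-sigmatropic rearrangement of an allylic imidate to an amide (the Overman type). Comparing the two sides, N1-C8 forms and O9-C2 breaks. C3-C8 drops to a single bond, C2-C3 rises to a double bond, C5-O9 rises to a double bond and N1-C5 drops to a single bond. The reacting atoms N1, C5, O9, C2, C3 and C8 form a ring of six atoms.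

The forecaster assumed that the path would run in one stage through a single transition state. It reasoned that the fluorophenyl ring on C2 would assist the cleavage of O9-C2 and that this bond would change earlier than N1-C8. The forecaster argued that a strongly exothermic step with a weakened breaking bond should have an early transition state. It expected the ring on C2 to keep the barrier down as well.

The path itself needs two conventions. Energies are given in electronic energy at B3LYP-D3(BJ)/def2-SVP in the gas phase, unless something else is named, and a barrier is counted from the minimum at the reactant end of the path. By bond order is meant the Wiberg bond order in the IAO basis.

Does the path break into separate stages? The blind forecast that the path would run in one stage holds: the path has a single stage. The two bonds to watch along it are N1-C8 and O9-C2. At 23% of the stretch of the path in which the bonds change the electronic energy at B3LYP-D3(BJ)/def2-SVP in the gas phase is 26.4 kcal/mol above the minimum at the reactant end of the path, with N1-C8 at 2.57 Å (bond order 0.07), O9-C2 at 1.72 Å (0.64).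

Where does the transition state lie? The transition state lies at 43% of the stretch of the path in which the bonds change. The blind forecast that the transition state would be early does not hold: the two forming and breaking bonds have made 40% of their change in bond order at the transition state, on average: by that measure (under 40% early, over 60% late) it is central; where it lies on the way, in per cent of the stretch, is another measure. At the saddle point, the six atoms of the ring lie roughly as in the chair form of cyclohexane, not as in its boat form.

How high is the barrier at that point? The calculation gives a 37.6 kcal/mol barrier in electronic energy above the minimum at the reactant end of the path at ωB97M-V/def2-TZVP//B3LYP-D3(BJ)/def2-SVP in the gas phase. The path itself has a 30.2 kcal/mol barrier in electronic energy above the minimum at the reactant end of the path at B3LYP-D3(BJ)/def2-SVP in the gas phase. The blind forecast of 26.0 kcal/mol for the barrier in electronic energy above the minimum at the reactant end of the path at B3LYP-D3(BJ)/def2-SVP in the gas phase was 4.2 kcal/mol too low.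

Do N1-C8 and O9-C2 change together, or one after the other? The blind forecast that O9-C2 would change before N1-C8 along the path holds: along the path O9-C2 changes before N1-C8. O9-C2 is half changed at 36% of the stretch of the path in which the bonds change, and N1-C8 is half changed at 65% of that stretch.

Then N1-C8 and O9-C2 come up once more. At 97% of the stretch of the path in which the bonds change the electronic energy at B3LYP-D3(BJ)/def2-SVP in the gas phase is 0.9 kcal/mol above the minimum at the reactant end of the path, with N1-C8 at 1.58 Å (bond order 0.89), O9-C2 at 2.49 Å (0.02). The point at 97% of that stretch is not the path's end: its energy stands 24.2 kcal/mol above the minimum at the product end of the path. The step has a reaction energy of -23.3 kcal/mol in electronic energy between the minima at the two ends of the path at B3LYP-D3(BJ)/def2-SVP in the gas phase.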